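Notes to self on this step. The forecaster could see the structures and the bonds that change, and it could see no number from the calculation.

The drawing: `COC(OC)[C@H:3]([C:2]#[CH:9])[O:7][S:4]C>>COC(OC)[CH:3]=[C:2]=[CH:9][S@:4](C)=[O:7]`.

The step drawn here, read from left to right, is a [2,3]-sigmatropic rearrangement of a propargylic sulfenate to an allenyl sulfoxide.

Reading the left side: O7 links C3 to S4, S4 carries a methyl group, and C2 and C9 share the triple bond that ends in a hydrogen on C9. C3 also bears the carbon with the two methoxy groups. Reading the right side: C9-S4 is a new bond and C3-O7 is lost. C2-C3 rises to a double bond, O7-S4 rises to a double bond, and C9-C2 goes from triple to double as drawn. The reacting atoms C3, C2, C9, S4 and O7 form a ring of five atoms at the transition state.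

The forecaster reasoned that the electrons would run around this ring in a single motion. It reasoned that a large, soft sulfur would form a long partial bond to C9 at small cost. The forecaster thought the carbon next to C3 would lend some stabilization as the bond at C3 loosened. The alkyne would have to bend toward the allene geometry, and the forecaster thought that bending would cost energy. The forecaster guessed a barrier from these points. It expected a clearly downhill step because sulfur would gain a strong sulfur-oxygen double bond. The forecaster concluded that the transition state should be early. It expected C3-O7 to be stretched noticeably at that point. It also expected C9-S4 to stay quite long because sulfur would bond at long range. The forecaster guessed a length for each of the two.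

Geometry comes next, beginning with the new bond. In the calculation the product has C9-S4 measuring 1.85 Å at the product end of the path, and the saddle point has C9-S4 measuring 2.33 Å at the transition state. The forecast of 2.35 Å for C9-S4 was 0.02 Å too long, which counts as a hit.

Now the bond that breaks. The optimised reactant has C3-O7 measuring 1.44 Å at the reactant end of the path, and the saddle point has C3-O7 measuring 1.86 Å at the transition state. The forecast of 2.05 Å for C3-O7 was 0.19 Å too long.

Lengths only go so far, so on to electronic structure. Charges are IAO charges and bond orders are Wiberg bond orders in the IAO basis, at B3LYP-D3(BJ)/def2-SVP. The saddle point carries a C9-S4 bond order of 0.39 at the transition state and a C3-O7 bond order of 0.49. The remaining ring bonds come in at a C2-C3 bond order of 1.36, an O7-S4 bond order of 1.11 and a C9-C2 bond order of 2.39.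

Now the two heteroatoms. Sulfur goes from S4 with a charge of 0.35 e at the reactant end of the path to S4 with a charge of 0.67 e at the transition state. Oxygen goes from O7 with a charge of -0.51 e at the reactant end of the path to O7 with a charge of -0.65 e at the transition state.

How far have the two main bonds come? C9-S4 has covered 48% of the way to its product bond order, and C3-O7 has covered 47% of the way to its product bond order. C9-S4 and C3-O7 are about equally far along at the transition state, with a synchronicity of 0.99 at the transition state. The two forming and breaking bonds have made 48% of their change in bond order on average at the transition state. On the look of the saddle point, the blind forecast that the transition state would be early does not hold: the transition state is central. The path has a single stage.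

Energies now. The setting, unless another is named: enthalpy, ωB97M-V/def2-TZVP//B3LYP-D3(BJ)/def2-SVP, the gas phase, with a barrier measured from the minimum at the reactant end of the path. The step as drawn comes with a reaction energy of -7.0 kcal/mol in enthalpy between the minima at the two ends of the path at ωB97M-V/def2-TZVP//B3LYP-D3(BJ)/def2-SVP in the gas phase.

Next, the continuum models.

The barrier, counted from the reactant at its lowest located minimum, moves by 0.5 kcal/mol on the way from the gas phase into the SMD (solvation model based on density) continuum model of acetonitrile, at B3LYP-D3(BJ)/def2-SVP, in electronic energy: the two values count as about the same.

The barrier, counted from the reactant at its lowest located minimum, moves by 0.4 kcal/mol on the way from the gas phase into the SMD (solvation model based on density) continuum model of toluene, at B3LYP-D3(BJ)/def2-SVP, in electronic energy: the two values count as about the same.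

Last comes the height of the climb. With the saddle point and the minima on both sides kept as optimised at B3LYP-D3(BJ)/def2-SVP, the barrier in enthalpy above the minimum at the reactant end of the path in the gas phase comes to 15.5 kcal/mol at B3LYP-D3(BJ)/def2-SVP, 15.8 kcal/mol at PBE0-D3(BJ)/def2-SVP, 11.1 kcal/mol at PBE0-D3(BJ)/def2-TZVP, 21.3 kcal/mol at ωB97X-D/def2-SVP and 17.0 kcal/mol at ωB97M-V/def2-TZVP. The blind forecast of 19.0 kcal/mol for the barrier in enthalpy above the minimum at the reactant end of the path at ωB97M-V/def2-TZVP//B3LYP-D3(BJ)/def2-SVP in the gas phase was 2.0 kcal/mol too high, which counts as a hit.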